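Both paths start from one molecule, `[CH2:10]=[CH:7][CH2:3][O:6][c:13]1[cH:11][cH:12][c:9](COC(C)=O)[cH:1][cH:4]1`. Its benzene ring carries the ether oxygen O6 on C13, and on the opposite ring carbon, C9, a methylene group that bears the ester group. O6 is joined to an allyl chain through C3, and the chain runs on to C7 and to the terminal carbon C10, with a double bond between C7 and C10. C4 is a ring carbon next to C13 and bears a hydrogen.

The step, drawn with its labels for the boat path, is `CC(=O)OC[c:9]1cc[c:13]([O:6][CH2:3][CH:7]=[CH2:10])[cH:4][cH:1]1>>CC(=O)OC[C:9]1=[CH:1][C@@H:4]([CH2:10][CH:7]=[CH2:3])[C:13](=[O:6])C=C1`. The new bond C4-C10 forms and O6-C3 breaks. C13-O6 rises to a double bond, which gives a ring ketone. In the chain, C3-C7 rises to a double bond and C7-C10 drops to a single bond. In the ring, C4-C13 and C4-C1 each drop to a single bond and C1-C9 rises to a double bond. The allyl chain ends up on C4, now attached through C10, and C3 has become its methylene end. All of this is common to the two paths. Six atoms form the ring in which the bonds are made and broken: O6, C3, C7, C10, C4 and C13.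

The fork therefore lies in a name and not in the bonds. At the saddle point of the boat path these six atoms lie roughly as in the boat form of cyclohexane, and at that of the chair path roughly as in its chair form. The products are drawn as mirror images: `C=CC[C@@H]1C=C(COC(C)=O)C=CC1=O` on the boat path and `C=CC[C@H]1C=C(COC(C)=O)C=CC1=O` on the chair path. The configuration drawn at C4 is arbitrary, since the reactant is achiral and each path gives both enantiomers.

Three questions are open. How far has each of the two bonds come at each saddle point? How high does each barrier stand above the shared reactant? And what sets the two saddle points apart?

On the measures used for such questions, the bond orders are of Wiberg's kind, in the IAO basis and the charges are IAO charges, at B3LYP-D3(BJ)/def2-SVP. The calculation locates one saddle point with 2.29 Å for C4-C10 and 2.24 Å for O6-C3 at the boat transition state. At the boat transition state, C4-C10 is less advanced than O6-C3. The other saddle point has 2.22 Å for C4-C10 and 2.14 Å for O6-C3 at the chair transition state. At the chair transition state, O6-C3 is further along than C4-C10. As for where each saddle point lies between the two ends of its path, the transition state is central in both paths.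

The energies enter now. Here the level is ωB97M-V/def2-TZVP//B3LYP-D3(BJ)/def2-SVP in the gas phase, energies are told in electronic energy and a barrier is measured from the reactant at its lowest located minimum, save where something else is named. Between the two ends of each path, the reaction energy in electronic energy between the reactant and the product, each at its lowest located minimum at ωB97M-V/def2-TZVP//B3LYP-D3(BJ)/def2-SVP in the gas phase on the boat path, 8.8 kcal/mol, and that on the chair path, 8.8 kcal/mol, are about the same. For the saddle points themselves, from the boat path to the chair path the barrier in electronic energy above the reactant at its lowest located minimum at ωB97M-V/def2-TZVP//B3LYP-D3(BJ)/def2-SVP in the gas phase goes down by 5.8 kcal/mol, from 45.6 kcal/mol to 39.8 kcal/mol. On this comparison, the chair path is favoured over the boat path, of the paths computed. Beside this pair of barriers stands a second pair: the barrier in electronic energy above the reactant at its lowest located minimum at B3LYP-D3(BJ)/def2-SVP in the gas phase on the chair path, 34.1 kcal/mol, is lower than that on the boat path, 38.2 kcal/mol.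

What, then, differs between the two structures? On the atoms at the ends of the two reacting bonds, the two paths are about the same in the charge on C4, the charge on O6, the charge on C3 and the charge on C10, all at the transition state. The breaking bond gives a contrast: O6-C3 at the boat transition state, 2.24 Å, is longer than that bond at the chair transition state, 2.14 Å. The forming bond gives another: C4-C10 at the chair transition state, 2.22 Å, is shorter than that bond at the boat transition state, 2.29 Å. Does the C4-C10 distance at the transition state go along with the barrier in this pair? In this pair the lower barrier in electronic energy above the reactant at its lowest located minimum at ωB97M-V/def2-TZVP//B3LYP-D3(BJ)/def2-SVP in the gas phase goes with the shorter C4-C10 distance at the transition state.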